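`c1ccc(-c2nn(-c3ccccc3)[c:5]([C:8](=[O:2])[NH:9][c:3]3[nH:1]nn[n:7]3)[cH:6]2)cc1`

The carbonyl carbon C8 carries the oxygen O2 and the pyrazole carbon C5, while the amide nitrogen N9 carries the hydrogen H9 and the tetrazole carbon C3. These groups flank the moving part, C8-N9, in `c1ccc(-c2nn(-c3ccccc3)[c:5]([C:8](=[O:2])[NH:9][c:3]3[nH:1]nn[n:7]3)[cH:6]2)cc1`. What happens here is a turn around the carbon-nitrogen bond of an N-aryl amide. H9 and C3 trade places: H9 is on the side of O2 at the outset, C3 at the finish. The energies and geometries were computed with a neural network potential named OrbMol v2.

The forecaster had the structures, the kind of step and a remark on the starting form, and no number. It read C8-N9 as a true amide bond with partial double-bond character, joining a pyrazole carbonyl to a nitrogen that carried an electron-poor tetrazole. With H9 on the side of O2, it took the start for the less favoured cis-type amide, its tetrazole carbon C3 turned toward the pyrazole ring and crowding C5, the neighbouring atoms and the phenyl on the ring nitrogen. It took the end for the ordinary trans-type amide, with a further reward: H1 could reach O2 and close a hydrogen-bonded ring while the tetrazole stayed coplanar with the amide. It reasoned that the tetrazole competed for the N9 lone pair and weakened the amide resonance, which lowered the barrier, although the hydrogen bond was lost on leaving the stable side. At the saddle it pictured that lone pair no longer feeding C8, the axis stretching toward a single bond, and the nitrogen pyramidalising while perhaps donating partly to the tetrazole.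

The scale is gas-phase electronic energy, from the first minimum. The path opens with a climb of 14.3 kcal/mol to the saddle point. A single starting conformer stands behind the barrier. The end lies 4.0 kcal/mol below the start, and the profile holds a return barrier of 18.3 kcal/mol. The forecast can now be read against these energies. On the barrier the forecaster said 11.0 kcal/mol, which is 3.3 kcal/mol too low. The guess for end minus start, -9.0 kcal/mol, ended up 5.0 kcal/mol too low. OrbMol v2 stands in for ωB97M-V/def2-TZVPD.

The geometry follows, beginning with the axis. At the top C8-N9 comes to 1.46 Å; it is 1.38 Å at the outset and 1.37 Å at the finish. The guess for the axis at the saddle point, 1.43 Å, came out 0.03 Å too short. The total of the bond angles around N9 goes from 359° at the outset to about 340° at the top and to 360° at the finish. C8-C5 runs from 1.49 Å at the outset to 1.46 Å at the top and to 1.48 Å at the finish. The dihedral angle O2-C8-N9-H9 reads 66° at the top, against about -10° at the outset and about 175° at the finish. The torsion angle O2-C8-N9-C3 goes from about 175° through -62° at the top to about -5°. At the top both groups on N9 lean toward O2, one on each face of the carbonyl plane. N9-C3 turns as well on the way, and the twist about N9-C3 (zero when flat) moves from about 25° through about 35° at the top to about 0°. C8-C5 turns as well on the way, and the tilt about C8-C5, counted from flat, moves from about 65° through about 10° at the top to about 35°. The hydrogen H1 sits on a tetrazole nitrogen bonded to C3. The contact H1···O2 goes from 4.2 Å through 3.3 Å at the top to 2.2 Å. Just one of the two ways over the top was followed.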